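A: How high is the barrier of this step, and how far does the number differ from level to level?

B: Let us start with the drawing. `C/[CH:2]=[CH:5]/[CH:3]=[CH2:6].COC(OC)[CH:1]=[O:9]>>COC(OC)[C@@H:1]1[CH2:6][CH:3]=[CH:5][C@@H:2](C)[O:9]1` C2 carries a methyl group and is joined to C5, while C6 at the other end of the chain is a methylene end. C1 is a carbonyl carbon: it carries the dimethoxymethyl group and is double-bonded to O9. Two bonds must form, C6-C1 and C2-O9, and a six-membered ring closes in the product. C3-C5 rises to a double bond, and C5-C2, C6-C3 and C1-O9 each drop to a single bond. As drawn, from left to right, this step is a hetero-Diels-Alder reaction of a diene with a heterodienophile.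

At the saddle point the reacting atoms form a ring of six atoms, and the shape is exo, with the dimethoxymethyl group as the reference group. That saddle point and the minima on both sides were optimised at B3LYP-D3(BJ)/def2-SVP in the gas phase. Every other level here is a single point on those geometries. So there are three questions. How high is the barrier at each level? What does the reaction energy come to? How far does each barrier lie from the one at the geometry's own level?

The level is B3LYP-D3(BJ)/def2-SVP in the gas phase, the energies are given in electronic energy and a barrier is counted from the separated molecules, unless something else is named. For the geometry's own level the calculation gives a barrier of 12.7 kcal/mol above the separated molecules, in electronic energy at B3LYP-D3(BJ)/def2-SVP in the gas phase. The first single point has a barrier of 21.8 kcal/mol above the separated molecules, in electronic energy at B3LYP/def2-SVP//B3LYP-D3(BJ)/def2-SVP in the gas phase. With the other basis set there stands a barrier of 21.3 kcal/mol above the separated molecules, in electronic energy at B3LYP/6-31G(d)//B3LYP-D3(BJ)/def2-SVP in the gas phase. Adding the dispersion term on that basis set, we have a barrier of 12.3 kcal/mol above the separated molecules, in electronic energy at B3LYP-D3(BJ)/6-31G(d)//B3LYP-D3(BJ)/def2-SVP in the gas phase. The last level in the row has a barrier of 16.5 kcal/mol above the separated molecules, in electronic energy at ωB97X-D/def2-SVP//B3LYP-D3(BJ)/def2-SVP in the gas phase.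

Now the two sides of the step. The geometry's own level gives a reaction energy that comes to -31.2 kcal/mol between the separate, relaxed molecules of the two sides, in electronic energy at B3LYP-D3(BJ)/def2-SVP in the gas phase. Next in the row stands a reaction energy that comes to -23.8 kcal/mol between the separate, relaxed molecules of the two sides, in electronic energy at B3LYP/def2-SVP//B3LYP-D3(BJ)/def2-SVP in the gas phase. Then comes a reaction energy that comes to -22.8 kcal/mol between the separate, relaxed molecules of the two sides, in electronic energy at B3LYP/6-31G(d)//B3LYP-D3(BJ)/def2-SVP in the gas phase. After it stands a reaction energy that comes to -30.3 kcal/mol between the separate, relaxed molecules of the two sides, in electronic energy at B3LYP-D3(BJ)/6-31G(d)//B3LYP-D3(BJ)/def2-SVP in the gas phase. The row closes with a reaction energy that comes to -36.9 kcal/mol between the separate, relaxed molecules of the two sides, in electronic energy at ωB97X-D/def2-SVP//B3LYP-D3(BJ)/def2-SVP in the gas phase.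

Back to the barriers, in the same order, each set against the geometry's own level. The dispersion term has its own entry. At B3LYP-D3(BJ)/def2-SVP, in electronic energy, the D3(BJ) dispersion term lowers the barrier, counted from the separated molecules, by 9.1 kcal/mol. Next in the order, in electronic energy in the gas phase, the change from B3LYP-D3(BJ)/def2-SVP to B3LYP/6-31G(d)//B3LYP-D3(BJ)/def2-SVP raises the barrier, counted from the separated molecules, by 8.6 kcal/mol. With the dispersion term on the other basis set, in electronic energy in the gas phase, the change from B3LYP-D3(BJ)/def2-SVP to B3LYP-D3(BJ)/6-31G(d)//B3LYP-D3(BJ)/def2-SVP moves the barrier, counted from the separated molecules, by 0.4 kcal/mol: the two values count as about the same. Last in the row, in electronic energy in the gas phase, the change from B3LYP-D3(BJ)/def2-SVP to ωB97X-D/def2-SVP//B3LYP-D3(BJ)/def2-SVP raises the barrier, counted from the separated molecules, by 3.8 kcal/mol.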